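Start with the drawing, `C[C:8]1=[C:5](c2ccoc2)[CH2:1][C:7](=[O:3])[CH2:2]1>>C[C:8]([C:5](c1ccoc1)=[CH2:1])=[CH2:2].[C-:7]#[O+:3]`, and with what sits on the atoms that react. The reactant is a ketone in a ring of five carbons. C7 carries the carbonyl oxygen O3, and its two ring neighbours, C1 and C2, are methylene groups. Opposite C7 lies the carbon-carbon double bond between C5 and C8. C5 bears a furan ring, bonded through a ring carbon that is not attached to the furan oxygen, and C8 bears a methyl group. Connectivity, for later: C1 is bonded to C5 and C7, C2 is bonded to C8 and C7, and C5 is bonded to C8, which closes the ring. C1 stands next to the furan-bearing carbon and C2 next to the methyl-bearing carbon, so the two sides of the ring differ.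

On the right of the arrow stand an open-chain diene and carbon monoxide, the latter drawn with a formal minus on C7 and a formal plus on O3. C7 leaves the ring with its oxygen, so both of its ring bonds have to go: C1-C7 breaks and C2-C7 breaks, in the same step. C1, C5, C8 and C2 stay behind as a chain of four carbons. C1-C5 rises to a double bond, C8-C2 rises to a double bond, and C5-C8 drops to a single bond. C1 and C2 become the methylene ends of the diene and keep their two hydrogens each, while C5 and C8 become its inner carbons and keep the furan ring and the methyl group. That leaves one question for the calculation: how high is the saddle point of this step?

Energies are electronic, at B3LYP-D3(BJ)/def2-SVP; the barrier is counted from the minimum at the reactant end of the path; each number in a solvent rests on single points at the gas-phase geometries and is set against the gas phase; 0.5 kcal/mol or less counts as about the same. For this step, the calculation finds a barrier of 57.1 kcal/mol in the gas phase. With the conductor-like model, acetonitrile raises the barrier by 2.2 kcal/mol; toluene raises it by 1.2 kcal/mol. With SMD, acetonitrile raises the barrier by 4.2 kcal/mol; toluene raises it by 3.4 kcal/mol. Between the conductor-like model and SMD the barrier differs most for toluene: by 2.2 kcal/mol, SMD's being the higher. The charges are IAO charges. The labelled atoms are C1, C2, C5, C7 and C8 of the ring and the carbonyl oxygen O3; at them C1-C7 and C2-C7 break, C1-C5 and C8-C2 rise to double bonds, C5-C8 drops to a single bond, and C7-O3 goes from double to triple as drawn. The labelled atoms bear 0.40 e less charge, whatever its sign, at the transition state than at the reactant end of the path. Take 100 steps computed alike whose labelled atoms bear over 0.10 e less charge, signs aside, at the transition state: acetonitrile in the conductor-like model lowers the barrier in 31 of them, leaves it about the same in 38 and raises it in 31; this step is among the 31 with the higher barrier; in SMD acetonitrile raises this step's barrier.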